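`C[C@@H:1]1[O:7][C:3](=O)[CH2:4][CH:6]=[C:2]1c1cccc(C(F)(F)F)c1`

The bonds C4-C3 and C1-O7 have to break in `C[C@@H:1]1[O:7][C:3](=O)[CH2:4][CH:6]=[C:2]1c1cccc(C(F)(F)F)c1>>C/[CH:1]=[C:2](/c1cccc(C(F)(F)F)c1)[CH:6]=[CH2:4].O=[C:3]=[O:7]`. No new link between separate atoms is made, and the other changes are changes of order. C4-C6 rises to a double bond, C2-C1 rises to a double bond, O7-C3 rises to a double bond, and C6-C2 drops to a single bond. The reactant is a six-membered ring of C1, O7, C3, C4, C6 and C2, with a methyl group on C1, a carbonyl oxygen on C3 and a phenyl ring carrying a trifluoromethyl group on C2. C3 and O7 leave as carbon dioxide, and C1, C2, C6 and C4 remain as the four-carbon chain of the diene. As drawn, from left to right, this step is a retro-hetero-Diels-Alder loss of carbon dioxide from a 3,6-dihydro-2-pyranone to a diene. How high does the saddle point of this step stand above the reactant, what is the energy balance between the two sides, and how far do these numbers differ from level to level? The saddle point and the minima on both sides were optimised at B3LYP-D3(BJ)/def2-SVP, and every other level here is a single point on those geometries. Unless something else is named, an energy here is an electronic energy at B3LYP-D3(BJ)/def2-SVP in the gas phase, and a barrier is counted from the reactant at its lowest located minimum. For the step itself, the calculation finds a barrier in electronic energy above the reactant at its lowest located minimum at B3LYP-D3(BJ)/def2-SVP in the gas phase that comes to 44.5 kcal/mol. The balance of the two sides is a reaction energy in electronic energy between the separate, relaxed molecules of the two sides at B3LYP-D3(BJ)/def2-SVP in the gas phase that comes to 5.0 kcal/mol. Two further levels share one basis set. The first of them yields a barrier in electronic energy above the reactant at its lowest located minimum at PBE0-D3(BJ)/def2-TZVP//B3LYP-D3(BJ)/def2-SVP in the gas phase that comes to 47.6 kcal/mol. For the two sides it yields a reaction energy in electronic energy between the separate, relaxed molecules of the two sides at PBE0-D3(BJ)/def2-TZVP//B3LYP-D3(BJ)/def2-SVP in the gas phase that comes to 7.0 kcal/mol. Set against B3LYP-D3(BJ)/def2-SVP, PBE0-D3(BJ)/def2-TZVP//B3LYP-D3(BJ)/def2-SVP raises the barrier, counted from the reactant at its lowest located minimum, by 3.0 kcal/mol, both in electronic energy in the gas phase. The second of them yields a barrier in electronic energy above the reactant at its lowest located minimum at ωB97M-V/def2-TZVP//B3LYP-D3(BJ)/def2-SVP in the gas phase that comes to 50.6 kcal/mol. Its balance of the two sides is a reaction energy in electronic energy between the separate, relaxed molecules of the two sides at ωB97M-V/def2-TZVP//B3LYP-D3(BJ)/def2-SVP in the gas phase that comes to 4.8 kcal/mol. Set against B3LYP-D3(BJ)/def2-SVP, ωB97M-V/def2-TZVP//B3LYP-D3(BJ)/def2-SVP raises the barrier, counted from the reactant at its lowest located minimum, by 6.0 kcal/mol, both in electronic energy in the gas phase. The remaining level carries a basis set of its own. Its saddle point stands at a barrier in electronic energy above the reactant at its lowest located minimum at ωB97X-D/6-311+G(d,p)//B3LYP-D3(BJ)/def2-SVP in the gas phase that comes to 48.4 kcal/mol. For the two sides it yields a reaction energy in electronic energy between the separate, relaxed molecules of the two sides at ωB97X-D/6-311+G(d,p)//B3LYP-D3(BJ)/def2-SVP in the gas phase that comes to 3.4 kcal/mol. Set against B3LYP-D3(BJ)/def2-SVP, ωB97X-D/6-311+G(d,p)//B3LYP-D3(BJ)/def2-SVP raises the barrier, counted from the reactant at its lowest located minimum, by 3.9 kcal/mol, both in electronic energy in the gas phase.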